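Here is the step, and you start with what sits on the reacting atoms: `FC(F)(F)[C:3]#[N+:8][S-:1].C/[N:6]=[CH:9]/CC(F)F>>C[N:6]1[S:1][N:8]=[C:3](C(F)(F)F)[C@@H:9]1CC(F)F`. C3 carries a trifluoromethyl group, N6 a methyl group, and C9 a hydrogen and a methylene group bearing a difluoromethyl end. The step drawn here, read from left to right, is a 1,3-dipolar cycloaddition of a nitrile sulfide to an imine. This way round is one of two ways in which these two partners could add; calculation alone does not settle which way such partners take in an experiment.

What do you have on the left? One molecule is the nitrile sulfide, a chain in which C3 is triple-bonded to N8, with a positive formal charge on N8 and a negative one on S1. The other is the imine, with a double bond between C9 and N6. And on the right? The product is one molecule, a five-membered ring of one sulfur, two nitrogens and two carbons. Which bonds are new? C3-C9 forms and S1-N6 forms. Which are gone? You find no link between these atoms lost outright: C9-N6 drops to a single bond, and C3-N8, drawn triple on the left, is drawn double on the right. What of the formal charges? Those on N8 and S1 are absent from the product. C9 now carries four different substituents, and the drawing fixes its configuration.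

All energies are electronic energies in the gas phase; by reaction energy is meant the difference between the separate, relaxed molecules of the two sides; only the level of the energy changes: the geometries are those of B3LYP-D3(BJ)/def2-SVP. This step's reaction energy reads -39.4 kcal/mol at B3LYP-D3(BJ)/def2-SVP and -36.3 kcal/mol at B3LYP-D3(BJ)/def2-TZVP; the shift is +3.1 kcal/mol. Within the class, over 69 counted steps, the median shift is +5.1 kcal/mol, with eight of ten between +3.6 kcal/mol and +6.6 kcal/mol; not among those counted, this step lies under that span. On a further step of the class, the class's rule gives its reaction energy at B3LYP-D3(BJ)/def2-TZVP as the one at B3LYP-D3(BJ)/def2-SVP plus 5.1 kcal/mol; the margin is 1.5 kcal/mol (how far the span above reaches from its median); that margin is on the change of level alone. This step by the rule: -39.4 kcal/mol plus 5.1 kcal/mol comes to -34.3 kcal/mol; the calculation at B3LYP-D3(BJ)/def2-TZVP has -36.3 kcal/mol, 2.0 kcal/mol away, outside the margin. This step's reaction energy is better taken from ωB97M-V/def2-TZVP, which on the same geometries gives -48.9 kcal/mol.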